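`COc1ccc([CH2:8][C:6](=[O:7])[N-:9][Br:2])cc1`

Exam question: follow the step below along its path from the reactant end to the product end, and state how high its barrier is, what its reaction energy is and in which sequence its bonds change.

Answer: three bonds have to be made or broken: C8-N9 forms, C8-C6 breaks and N9-Br2 breaks. The reaction as drawn is `COc1ccc([CH2:8][C:6](=[O:7])[N-:9][Br:2])cc1>>COc1ccc([CH2:8][N:9]=[C:6]=[O:7])cc1.[Br-:2]`. The step drawn here, read from left to right, is a Hofmann rearrangement of an N-haloamide anion to an isocyanate and a halide ion.

In the reactant, C8 is a methylene carbon joined to the benzene ring, which bears a methoxy group, and to the carbonyl carbon C6. N9 is joined to C6 and to Br2 and carries the negative charge. In the products, C8 is joined to N9, the atoms N9, C6 and O7 make up the isocyanate group, and Br2 stands alone as bromide. C6-N9 rises to a double bond. The methylene carbon C8, with its ring, thus moves from C6 to N9, and the charge leaves with Br2.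

By bond order is meant the Wiberg bond order in the IAO basis, by charge the IAO charge. Energies are given in electronic energy at B3LYP-D3(BJ)/ma-def2-SVP (with p functions on hydrogen) in a conductor-like polarizable continuum model of water, unless something else is named, and a barrier is counted from the minimum at the reactant end of the path; the geometries were optimised in that medium too.

For C8, N9 and Br2, at 3% of the stretch of the path in which the bonds change the electronic energy at B3LYP-D3(BJ)/ma-def2-SVP (with p functions on hydrogen) in a conductor-like polarizable continuum model of water is 5.0 kcal/mol above the minimum at the reactant end of the path, with C8-N9 at 2.35 Å (bond order 0.04), C8-C6 at 1.59 Å (0.86), N9-Br2 at 2.16 Å (0.82).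

Where does the transition state lie? The transition state comes at 37% of the stretch of the path in which the bonds change. How far have the three bonds come there by their bond orders? The three forming and breaking bonds have made 43% of their change in bond order at the transition state, on average: by that measure (under 40% early, over 60% late) it is central; where it lies on the way, in per cent of the stretch, is another measure. How high is the barrier there? The calculation finds a 13.5 kcal/mol barrier in electronic energy above the minimum at the reactant end of the path at B3LYP-D3(BJ)/ma-def2-SVP (with p functions on hydrogen) in a conductor-like polarizable continuum model of water, and beside it stands an 18.6 kcal/mol barrier in electronic energy above the minimum at the reactant end of the path at ωB97M-V/def2-TZVP//B3LYP-D3(BJ)/ma-def2-SVP (with p functions on hydrogen) in a conductor-like polarizable continuum model of water.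

Now the three bonds C8-N9, C8-C6 and N9-Br2 once more: at 52% of the stretch of the path in which the bonds change the electronic energy at B3LYP-D3(BJ)/ma-def2-SVP (with p functions on hydrogen) in a conductor-like polarizable continuum model of water is 8.6 kcal/mol above the minimum at the reactant end of the path, with C8-N9 at 2.06 Å (bond order 0.39), C8-C6 at 1.96 Å (0.29), N9-Br2 at 2.73 Å (0.09). At 52% of that stretch the path is not yet at its end: the energy there lies 49.8 kcal/mol above the minimum at the product end of the path. The calculation gives a -41.2 kcal/mol reaction energy in electronic energy between the minima at the two ends of the path at B3LYP-D3(BJ)/ma-def2-SVP (with p functions on hydrogen) in a conductor-like polarizable continuum model of water.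

Do the three bonds change together or one after the other? Along the path N9-Br2 changes before C8-N9, and along the path C8-N9 lags behind C8-C6. Along the path the bonds change in one stage.

At which point of the stretch is each of the three bonds half changed? N9-Br2 is half changed at 31% of the stretch of the path in which the bonds change, C8-C6 is half changed at 41% of that stretch, and C8-N9 is half changed at 61% of that stretch.

And at the transition state, which of the three bonds stands furthest along? At the transition state, N9-Br2 is further along than C8-C6, and C8-C6 is further along than C8-N9 at the transition state.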